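In `COC(=O)[C:7]1=[CH:6]C[CH:8]=[CH:9]1` the five-membered ring holds the diene unit C6, C7, C9, C8, and the ester group stands directly on the inner carbon C7. The two ends of that unit, C6 and C8, each carry one hydrogen and are linked through the ring methylene. In `COC(=O)C[CH:4]=[O:5]` the carbonyl carbon C4 carries one hydrogen and a methylene bearing a second ester group, and O5 is the carbonyl oxygen. The reaction as drawn is `COC(=O)[C:7]1=[CH:6]C[CH:8]=[CH:9]1.COC(=O)C[CH:4]=[O:5]>>COC(=O)C[C@@H:4]1[C@H:6]2C[C@H:8]([CH:9]=[C:7]2C(=O)OC)[O:5]1`. The step drawn here, read from left to right, is a hetero-Diels-Alder reaction of a diene with a heterodienophile.

Two bonds form, C6-C4 and C8-O5. In the drawn product C4-O5 drops to a single bond, C7-C9 rises to a double bond, and C6-C7 and C9-C8 each drop to a single bond. The saddle point and the minima on both sides were optimised at B3LYP-D3(BJ)/def2-SVP; at the saddle point the reacting atoms form a ring of six atoms, and the transition state is endo. Every other level in this discussion is a single point on those geometries. How high is the barrier of this step, what is its reaction energy, and how far do these numbers differ from level to level?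

Here the level is B3LYP-D3(BJ)/def2-SVP in the gas phase, energies are told in electronic energy and a barrier is measured from the separated molecules, save where something else is named. For this step the calculation gives a barrier of 11.7 kcal/mol at B3LYP-D3(BJ)/def2-SVP in the gas phase, in electronic energy, above the separated molecules. The step also carries a reaction energy of -14.9 kcal/mol at B3LYP-D3(BJ)/def2-SVP in the gas phase, in electronic energy, between the separate, relaxed molecules of the two sides.

The basis set stays the same in the next single point. Here the saddle point stands at a barrier of 22.9 kcal/mol at B3LYP/def2-SVP//B3LYP-D3(BJ)/def2-SVP in the gas phase, in electronic energy, above the separated molecules. The two sides are then separated by a reaction energy of -4.5 kcal/mol at B3LYP/def2-SVP//B3LYP-D3(BJ)/def2-SVP in the gas phase, in electronic energy, between the separate, relaxed molecules of the two sides. Set against the level of the optimisation, in electronic energy in the gas phase, the change from B3LYP-D3(BJ)/def2-SVP to B3LYP/def2-SVP//B3LYP-D3(BJ)/def2-SVP raises the barrier, counted from the separated molecules, by 11.2 kcal/mol.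

A different functional and a different basis set come in with the last single point. The computed saddle point now stands at a barrier of 13.1 kcal/mol at M06-2X/6-31G(d)//B3LYP-D3(BJ)/def2-SVP in the gas phase, in electronic energy, above the separated molecules. For the two sides the result is a reaction energy of -20.7 kcal/mol at M06-2X/6-31G(d)//B3LYP-D3(BJ)/def2-SVP in the gas phase, in electronic energy, between the separate, relaxed molecules of the two sides. Set against the same reference, in electronic energy in the gas phase, the change from B3LYP-D3(BJ)/def2-SVP to M06-2X/6-31G(d)//B3LYP-D3(BJ)/def2-SVP raises the barrier, counted from the separated molecules, by 1.4 kcal/mol.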